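Shown the reaction `C1CC1[NH2+:6][BH3-:1].FC(F)[C:5](C1CC1)=[O:8]>>C1CC1[NH:6][BH2:1].FC(F)[C@@H:5](C1CC1)[OH:8]`, the forecaster thought of one cyclic movement, in which the hydrogen on boron would go to the carbonyl carbon while the hydrogen on nitrogen would go to the carbonyl oxygen.

As drawn, from left to right, this step is a transfer of two hydrogens from an amine borane to a carbonyl group.

The drawing itself settles a few things. On the left, B1 carries H1 and is joined to N6, and N6 carries H6 and a cyclopropyl ring. N6 bears a formal positive charge and B1 a formal negative one; on the right both are neutral. C5 carries a difluoromethyl group and a second cyclopropyl ring, and it is double-bonded to O8. Two bonds form, H6-O8 and H1-C5, and two break, H6-N6 and B1-H1, while C5-O8 drops to a single bond.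

The forecaster reasoned that no charged intermediate would appear. It expected the boron-nitrogen fragment to relax into a neutral molecule as the alcohol left. The forecaster concluded that the step should be strongly exothermic. The forecaster argued that the difluoromethyl group would pull electron density from C5 and make delivery of the hydride cheaper. It judged that the acidic H6 would make the proton's part cheap as well. The forecaster reasoned that pairing the two transfers would keep the barrier down. The forecaster also reasoned that an exothermic step and an activated carbonyl would leave the hydride only partly across at the saddle point. B1-H1 should be stretched and H1-C5 should still be long; that picture should make the transition state early.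

A sceptic wants each of these claims tested separately, beginning with who is who: partner A is `[BH3-:1][NH2+:6]C1CC1`, which bears B1, H1, H6 and N6, and partner B is `[O:8]=[C:5](C(F)F)C1CC1`, which bears C5 and O8. How high is the saddle point, and above what? The level is B3LYP-D3(BJ)/def2-TZVP//B3LYP-D3(BJ)/def2-SVP in the gas phase, the energies are given in electronic energy and a barrier is counted from the separated molecules, unless something else is named. From the bound pair, the calculation gives a barrier that comes to 7.8 kcal/mol in electronic energy above the complex of the two partners at B3LYP-D3(BJ)/def2-TZVP//B3LYP-D3(BJ)/def2-SVP in the gas phase. As a cross-check there is a barrier that comes to 2.5 kcal/mol in electronic energy above the separated molecules at ωB97M-V/def2-TZVP//B3LYP-D3(BJ)/def2-SVP in the gas phase. The figure to test comes now: a barrier that comes to 1.0 kcal/mol in electronic energy above the separated molecules at B3LYP-D3(BJ)/def2-TZVP//B3LYP-D3(BJ)/def2-SVP in the gas phase. The blind forecast of 17.0 kcal/mol for the barrier in electronic energy above the separated molecules at B3LYP-D3(BJ)/def2-TZVP//B3LYP-D3(BJ)/def2-SVP in the gas phase proved 16.0 kcal/mol too high.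

What does the whole step yield? The balance comes to a reaction energy of -21.0 kcal/mol in electronic energy between the separate, relaxed molecules of the two sides at B3LYP-D3(BJ)/def2-TZVP//B3LYP-D3(BJ)/def2-SVP in the gas phase.

What must be paid to bend the two molecules into their saddle-point shapes? The electronic distortion energy of partner A at B3LYP-D3(BJ)/def2-SVP in the gas phase, 16.0 kcal/mol, and that of partner B, 15.8 kcal/mol, are about the same. Against that cost stands an electronic interaction energy of -37.1 kcal/mol between the two distorted partners at the transition state at B3LYP-D3(BJ)/def2-SVP in the gas phase. Which pairing of frontier orbitals lies closer? The gap from the HOMO of partner B to the LUMO of partner A at B3LYP-D3(BJ)/def2-SVP, 8.1 eV, is larger than the gap from the HOMO of partner A to the LUMO of partner B at B3LYP-D3(BJ)/def2-SVP, 5.9 eV.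

The geometry needs a yardstick next, and so does any talk of progress. The bond orders are of Wiberg's kind, in the IAO basis and the charges are IAO charges, at B3LYP-D3(BJ)/def2-SVP. Which way has charge moved? Partner A has given up 0.30 e of charge at the transition state, and partner B has taken up 0.30 e of charge at the transition state.

Is the saddle point a true one, and what moves in it? The computed mode has a single imaginary frequency of 526i cm-1, and of the stretching of the four forming and breaking bonds in the imaginary mode, H1-C5 makes up 57%.

Take boron next. The optimised structure has B1-H1 at 1.23 Å at the reactant end of the path and B1-H1 at 1.36 Å at the transition state. The forecast of 1.36 Å for B1-H1 proved exactly right, which counts as a hit.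

What of the new bond to carbon? The yardstick is H1-C5 at 1.11 Å at the product end of the path, and the saddle point has H1-C5 at 1.40 Å at the transition state. The forecast of 1.46 Å for H1-C5 proved 0.06 Å too long, which counts as a hit.

Where does the proton stand? Its two bonds show H6-N6 at 1.11 Å and H6-O8 at 1.45 Å.

Lengths alone leave open how far each change has run, so the bond orders come in. On the hydride side, B1-H1 stands at 46% of its change in bond order, and H1-C5 stands at 43% of its change in bond order. On the proton side, H6-N6 stands at 23% of its change in bond order, and H6-O8 stands at 24% of its change in bond order. Does the path pause anywhere? The path runs in one stage. On average the four forming and breaking bonds stand at 34% of their change in bond order at the transition state. The blind forecast that the transition state would be early holds: the transition state is early.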